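The bonds that have to go in `Cc1ccc([C:4]2=[C:6](Cl)[C@H:9]3CC[C@@H:7]2[C:2]3=[O:5])cc1>>Cc1ccc([C:4]2=[CH:7]CC[CH:9]=[C:6]2Cl)cc1.[C-:2]#[O+:5]` are C9-C2 and C7-C2, the two links that tie the carbonyl carbon C2 into its bridge. Nothing new forms between atoms that were apart. What else changes, then? Look at the six-membered ring as drawn: C4, C6, C9, the two methylene carbons and C7. C6 carries the chlorine and C4 carries the methylphenyl group. The double bond between them, C6-C4, drops to a single bond. C9-C6 rises to a double bond, and so does C4-C7. C2 leaves with O5, and the drawn structure of that small molecule has a triple bond between them. As drawn, from left to right, this step is a cheletropic loss of carbon monoxide from a cyclic ketone to a diene.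

Nobody can read a barrier off a drawing of C9-C2 and C7-C2. So how high is the saddle point of this step, and how does that number depend on the level you ask? Here is how the calculation is built. The saddle point and the minima on both sides were optimised at B3LYP-D3(BJ)/def2-SVP, the geometry's own level. Every other level you meet here is a single point on those geometries. What becomes of the barrier when only the basis set changes? And what becomes of it under another functional? What follows is electronic energy at B3LYP-D3(BJ)/def2-SVP in the gas phase wherever nothing else is named, with each barrier counted from the reactant at its lowest located minimum.

Start with the optimised structures themselves, where the calculation gives a barrier of 36.9 kcal/mol in electronic energy above the reactant at its lowest located minimum at B3LYP-D3(BJ)/def2-SVP in the gas phase. Change the basis set, and you have a barrier of 33.8 kcal/mol in electronic energy above the reactant at its lowest located minimum at B3LYP-D3(BJ)/def2-TZVP//B3LYP-D3(BJ)/def2-SVP in the gas phase. With a second functional on that same basis set, the saddle point has a barrier of 37.0 kcal/mol in electronic energy above the reactant at its lowest located minimum at M06-2X/def2-TZVP//B3LYP-D3(BJ)/def2-SVP in the gas phase. A third functional, on the basis set of the optimisation, yields a barrier of 44.3 kcal/mol in electronic energy above the reactant at its lowest located minimum at ωB97X-D/def2-SVP//B3LYP-D3(BJ)/def2-SVP in the gas phase.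

Now the other side of the step, with the diene and carbon monoxide as separate molecules. What does each level say about them? The optimised structures give a reaction energy of 14.1 kcal/mol in electronic energy between the separate, relaxed molecules of the two sides at B3LYP-D3(BJ)/def2-SVP in the gas phase. With the basis set changed, you find a reaction energy of 8.1 kcal/mol in electronic energy between the separate, relaxed molecules of the two sides at B3LYP-D3(BJ)/def2-TZVP//B3LYP-D3(BJ)/def2-SVP in the gas phase. The second functional yields a reaction energy of 7.7 kcal/mol in electronic energy between the separate, relaxed molecules of the two sides at M06-2X/def2-TZVP//B3LYP-D3(BJ)/def2-SVP in the gas phase. The third functional comes with a reaction energy of 17.4 kcal/mol in electronic energy between the separate, relaxed molecules of the two sides at ωB97X-D/def2-SVP//B3LYP-D3(BJ)/def2-SVP in the gas phase.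

Now set each barrier beside the one from the geometry's own level, taking them in the same order as before. In electronic energy in the gas phase, the change from B3LYP-D3(BJ)/def2-SVP to B3LYP-D3(BJ)/def2-TZVP//B3LYP-D3(BJ)/def2-SVP lowers the barrier, counted from the reactant at its lowest located minimum, by 3.1 kcal/mol. Take the second functional next: in electronic energy in the gas phase, the change from B3LYP-D3(BJ)/def2-SVP to M06-2X/def2-TZVP//B3LYP-D3(BJ)/def2-SVP moves the barrier, counted from the reactant at its lowest located minimum, by 0.1 kcal/mol, which counts as about the same. And for the third functional, in electronic energy in the gas phase, the change from B3LYP-D3(BJ)/def2-SVP to ωB97X-D/def2-SVP//B3LYP-D3(BJ)/def2-SVP raises the barrier, counted from the reactant at its lowest located minimum, by 7.4 kcal/mol.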